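`CC(C)/[CH:7]=[S+:6]/[O-:8].CO[C:9](C)=[CH2:1]`

Five atoms make up the ring in which the bonds change, C7, S6 and O8 from one partner and C9 and C1 from the other: `CC(C)/[CH:7]=[S+:6]/[O-:8].CO[C:9](C)=[CH2:1]>>CO[C@@:9]1(C)[C@@H:7](C(C)C)[S:6][O:8][CH2:1]1`. As drawn, from left to right, this step is a 1,3-dipolar cycloaddition of a sulfine (a thiocarbonyl oxide) to an alkene. This sulfine has two forms, and this step starts from the one with the larger group on carbon across from the oxygen; its barrier and reaction energy count from that form alone.

Take the sulfine `CC(C)/[CH:7]=[S+:6]/[O-:8]` atom by atom. C7 carries one hydrogen and the isopropyl group and is double-bonded to S6. S6 carries the formal positive charge and O8 the formal negative one, and O8 is bonded to S6 alone. The alkene `[CH2:1]=[C:9](C)OC` has a bare methylene end at C1, while C9 carries a methyl group and a methoxy group. Nothing links the two partners as drawn. In the drawn product `CO[C@:9]1(C)[CH2:1][O:8][S:6][C@@H:7]1C(C)C`, C7 is joined to C9 and O8 is joined to C1, so a ring closes with S6 still bonded to both C7 and O8. Going round that ring, the order is C9, C7, S6, O8, C1. Two bonds form, C7-C9 and O8-C1. C7-S6 drops to a single bond, and C9-C1 drops to a single bond.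

The drawing says which bonds change. It leaves open the height of the barrier, the place of the top on the path, and how the two new bonds share the work. Anyone planning this step wants those answers.

For the numbers that follow, here the level is B3LYP-D3(BJ)/def2-SVP in the gas phase, energies are told in electronic energy and a barrier is measured from the complex of the two partners, save where something else is named, and bond orders are Wiberg bond orders in the IAO basis.

The pairs to watch are C7 with C9 and O8 with C1, and in the calculation, once 5% of the stretch of the path in which the bonds change lies behind, the electronic energy at B3LYP-D3(BJ)/def2-SVP in the gas phase has come to 10.4 kcal/mol above the complex of the two partners; C7-C9 measures 2.63 Å (bond order 0.06), O8-C1 measures 2.48 Å (0.07).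

Where does the transition state lie? The transition state comes at 47% of the stretch of the path in which the bonds change, and judged by how far the bond changes have come, the transition state is early.

How high is that top? The calculation gives a 22.7 kcal/mol barrier in electronic energy above the complex of the two partners at B3LYP-D3(BJ)/def2-SVP in the gas phase. Right beside it stands a 32.5 kcal/mol barrier in electronic energy above the complex of the two partners at ωB97M-V/def2-TZVP//B3LYP-D3(BJ)/def2-SVP in the gas phase.

Now the two new bonds, the ones that close the ring. Do C7-C9 and O8-C1 change together or one after the other? Along the path C7-C9 and O8-C1 change together. Along the path the bonds change in one stage.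

Then read C7-C9 and O8-C1 again, at a point beyond the top: once 96% of the stretch of the path in which the bonds change lies behind, the electronic energy at B3LYP-D3(BJ)/def2-SVP in the gas phase has come to 13.2 kcal/mol below the complex of the two partners; C7-C9 measures 1.73 Å (bond order 0.88), O8-C1 measures 1.55 Å (0.91). The point at 96% of that stretch is not the path's end: its energy stands 14.6 kcal/mol above the minimum at the product end of the path. The computed step has a reaction energy that comes to -27.8 kcal/mol in electronic energy between the minima at the two ends of the path at B3LYP-D3(BJ)/def2-SVP in the gas phase. The def2-SVP basis is too small for the bonds of oxidised sulfur. With the geometries unchanged, a better level, ωB97M-V/def2-TZVP, gives this step a reaction energy of -20.9 kcal/mol.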